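`COC(=O)[C:1](S(C)(=O)=O)=[N+:2]=[N-:5].c1cc([C:7]#[CH:3])ccn1`

The ring in which the bonds change holds five atoms at the saddle point: C1, N2, N5, C3 and C7. The reaction as drawn places them: `COC(=O)[C:1](S(C)(=O)=O)=[N+:2]=[N-:5].c1cc([C:7]#[CH:3])ccn1>>COC(=O)[C@@:1]1(S(C)(=O)=O)[N:2]=[N:5][CH:3]=[C:7]1c1ccncc1`. As drawn, from left to right, this step is a 1,3-dipolar cycloaddition of a diazo compound to an alkyne.

Which atoms meet? C1 carries the ester group and the methylsulfonyl group and is bonded to N2, and N2 is bonded to the terminal N5. In the alkyne, C7 carries the pyridine ring and C3 carries the hydrogen. Two bonds form, C1-C7 and N5-C3. C1-N2 drops to a single bond, and C7-C3 drops to a double bond.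

Where do the geometries come from? The saddle point and the minima on both sides were optimised at B3LYP-D3(BJ)/def2-SVP. Each other level in this account is a single point on those geometries.

How high is the barrier where the geometries were found? What follows is electronic energy at B3LYP-D3(BJ)/def2-SVP in the gas phase wherever nothing else is named, with each barrier counted from the separated molecules. The calculation gives a barrier of 13.2 kcal/mol in electronic energy above the separated molecules at B3LYP-D3(BJ)/def2-SVP in the gas phase.

What do the single points give for this saddle point? The same functional with another basis set yields a barrier of 12.4 kcal/mol in electronic energy above the separated molecules at B3LYP-D3(BJ)/6-31G(d)//B3LYP-D3(BJ)/def2-SVP in the gas phase. A second functional brings a barrier of 24.0 kcal/mol in electronic energy above the separated molecules at M06-2X/def2-TZVP//B3LYP-D3(BJ)/def2-SVP in the gas phase. A third functional comes with two basis sets, and the first of them yields a barrier of 21.1 kcal/mol in electronic energy above the separated molecules at ωB97X-D/6-311+G(d,p)//B3LYP-D3(BJ)/def2-SVP in the gas phase. The second of them yields a barrier of 24.4 kcal/mol in electronic energy above the separated molecules at ωB97X-D/def2-TZVP//B3LYP-D3(BJ)/def2-SVP in the gas phase.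

What lies between the two ends of the step? Where the geometries were found, the calculation has a -53.0 kcal/mol reaction energy in electronic energy between the separate, relaxed molecules of the two sides at B3LYP-D3(BJ)/def2-SVP in the gas phase. The same functional with another basis set yields a -53.5 kcal/mol reaction energy in electronic energy between the separate, relaxed molecules of the two sides at B3LYP-D3(BJ)/6-31G(d)//B3LYP-D3(BJ)/def2-SVP in the gas phase. The second functional brings a -41.4 kcal/mol reaction energy in electronic energy between the separate, relaxed molecules of the two sides at M06-2X/def2-TZVP//B3LYP-D3(BJ)/def2-SVP in the gas phase. The third functional, with its first basis set, yields a -49.2 kcal/mol reaction energy in electronic energy between the separate, relaxed molecules of the two sides at ωB97X-D/6-311+G(d,p)//B3LYP-D3(BJ)/def2-SVP in the gas phase. Its second basis set yields a -44.3 kcal/mol reaction energy in electronic energy between the separate, relaxed molecules of the two sides at ωB97X-D/def2-TZVP//B3LYP-D3(BJ)/def2-SVP in the gas phase.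

How far does each single point stand from the barrier of the optimisation level? For the other basis set, going from B3LYP-D3(BJ)/def2-SVP to B3LYP-D3(BJ)/6-31G(d)//B3LYP-D3(BJ)/def2-SVP, in electronic energy in the gas phase, moves the barrier, counted from the separated molecules, by 0.8 kcal/mol, which counts as about the same. For the second functional, going from B3LYP-D3(BJ)/def2-SVP to M06-2X/def2-TZVP//B3LYP-D3(BJ)/def2-SVP, in electronic energy in the gas phase, raises the barrier, counted from the separated molecules, by 10.8 kcal/mol. For the third functional with its first basis set, going from B3LYP-D3(BJ)/def2-SVP to ωB97X-D/6-311+G(d,p)//B3LYP-D3(BJ)/def2-SVP, in electronic energy in the gas phase, raises the barrier, counted from the separated molecules, by 7.9 kcal/mol. With its second basis set, going from B3LYP-D3(BJ)/def2-SVP to ωB97X-D/def2-TZVP//B3LYP-D3(BJ)/def2-SVP, in electronic energy in the gas phase, raises the barrier, counted from the separated molecules, by 11.3 kcal/mol.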